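Does one new bond run ahead of the other when these two molecules join?

The step as drawn is `COC(=O)[N:2]=[N+:1]=[N-:4].COC(=O)CN1C(=O)[CH:8]=[CH:3]C1=O>>COC(=O)CN1C(=O)[C@@H:8]2[N:2](C(=O)OC)[N:1]=[N:4][C@@H:3]2C1=O`. As drawn, from left to right, this step is a 1,3-dipolar cycloaddition of an azide to an alkene. Partner A is `COC(=O)[N:2]=[N+:1]=[N-:4]`, which bears N1, N2 and N4, and partner B is `COC(=O)CN1C(=O)[CH:8]=[CH:3]C1=O`, which bears C3 and C8.

What do the structures offer? In partner A, N2 carries the methoxycarbonyl group, N1 stands in the middle of the chain with a formal positive charge, and N4 at the end has a formal negative charge. Partner B is built on a ring of five atoms whose nitrogen lies between two carbonyl groups and carries a side chain ending in a methyl ester. C3 and C8 are the two carbons of its double bond, and each is joined to one of those carbonyl carbons.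

Which bonds have to change? Two bonds form, N2-C8 and N4-C3. C8-C3 drops to a single bond, and N2-N1 drops to a single bond as well. The product carries a new ring of five atoms fused to the old one.

How long are the forming bonds at the transition state? The optimised structure has lengths of 2.06 Å for N2-C8 and 2.16 Å for N4-C3 at the transition state. The product has N2-C8 measuring 1.47 Å at the product end of the path and N4-C3 measuring 1.49 Å.

How much bonding does that amount to? Charges are IAO charges and bond orders are Wiberg bond orders in the IAO basis, at B3LYP-D3(BJ)/def2-SVP. The calculation finds N2-C8 with a bond order of 0.37 at the transition state and N4-C3 with a bond order of 0.36. The bonds of the partners stand at N2-N1 with a bond order of 1.35, C8-C3 with a bond order of 1.45 and N1-N4 with a bond order of 2.17.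

So does N2-C8, at the nitrogen with the methoxycarbonyl group, differ from N4-C3, at the end of the chain? N2-C8 has made 38% of its change in bond order at the transition state, and N4-C3 has made 36% of its change in bond order. N2-C8 and N4-C3 are about equally far along at the transition state. The same structure has a synchronicity of 0.97 at the transition state.

Where on the path does this point lie? This is an early transition state, and the path has a single stage.

Which partner gives electrons to the other? The gap from the HOMO of partner A to the LUMO of partner B at B3LYP-D3(BJ)/def2-SVP, 5.2 eV, is smaller than the gap from the HOMO of partner B to the LUMO of partner A at B3LYP-D3(BJ)/def2-SVP, 6.0 eV. Across the two partners, the calculation sets a net charge of 0.02 e on partner A at the transition state beside a net charge of -0.02 e on partner B at the transition state.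

How high is the climb? Unless something else is named, barriers are counted from the complex of the two partners and given in electronic energy, in the gas phase, at ωB97M-V/def2-TZVP//B3LYP-D3(BJ)/def2-SVP. On that footing the step has a 22.8 kcal/mol barrier in electronic energy above the complex of the two partners at ωB97M-V/def2-TZVP//B3LYP-D3(BJ)/def2-SVP in the gas phase.

What does it cost to bend each partner into shape? The electronic distortion energy of partner B at B3LYP-D3(BJ)/def2-SVP in the gas phase, 8.4 kcal/mol, is smaller than that of partner A, 23.5 kcal/mol. The 23.5 kcal/mol of electronic energy to distort partner A, the 8.4 kcal/mol of electronic energy to distort partner B and the electronic interaction energy of -24.5 kcal/mol between them add up to the barrier of 7.4 kcal/mol in electronic energy above the separated molecules at B3LYP-D3(BJ)/def2-SVP in the gas phase.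

Where does the step end? The path arrives at a reaction energy that comes to -19.6 kcal/mol in electronic energy between the minima at the two ends of the path at ωB97M-V/def2-TZVP//B3LYP-D3(BJ)/def2-SVP in the gas phase.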